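Two neighbouring carbons carry the reacting groups in `C[C@H:3]([NH:2]N)[CH2:6][O:7]N`, and the step leads to `C[C@@H:3]([O:7]N)[CH2:6][NH:2]N`. A class here gathers steps in which the same bonds change; in this step a carbon-nitrogen bond forms, a carbon-oxygen bond forms, a carbon-nitrogen bond breaks and a carbon-oxygen bond breaks; its fellow members are steps that start from one molecule, from two public data sets, recomputed here. The sorting looks at the changing bonds and at which of them share an atom, at nothing beyond in the molecule; the members hold up to 9 non-hydrogen atoms. The reactant is an open chain of three carbons. C3 is the middle carbon of that chain: it bears the methyl group, one hydrogen, N2 and C6, and it is a stereocentre, drawn with a defined configuration in both structures. N2 carries one hydrogen and an amino group, and this pair of nitrogens forms a hydrazine unit on C3. C6 is a methylene carbon at the other end of the chain, bonded to C3 and to O7. O7 carries an amino group of its own, and this oxygen-nitrogen pair forms the end of the chain. Four bonds change in the one step. The C3-N2 bond breaks and the C6-O7 bond breaks; the C6-N2 bond forms and the C3-O7 bond forms. At the saddle point N2, C3, O7 and C6 form a ring of four atoms. What is new in the product is the pair of bonds C3-O7 and C6-N2: C3 now bears the oxygen with its amino group, and the methylene carbon C6 now bears the hydrazine unit. The two barriers told here count from the minimum at the reactant end of the path; in this class one molecule passes through the saddle point; all at B3LYP-D3(BJ)/def2-SVP, geometries and harmonic frequencies too, as an ideal gas at 298.15 K and 1 atm. Three terms lead from the electronic barrier to the free energy of activation: zero-point energy, thermal enthalpy, and minus the temperature times the entropy, each as a change. In electronic energy the barrier is 84.0 kcal/mol, in free energy 80.1 kcal/mol: this step's correction comes to -3.9 kcal/mol. One molecule keeps its translation and nearly all its rotation: the entropy term alone comes to -0.2 kcal/mol. Among 104 steps of this class the correction runs from -5.5 kcal/mol to -2.4 kcal/mol in four cases of five, with -4.1 kcal/mol as its median; the step told here lies inside that range. To estimate a further step of this class, take 4.1 kcal/mol off its electronic barrier and expect to be within 1.7 kcal/mol, as for at least four in five counted steps. What the median correction gives here, 79.9 kcal/mol, misses the computed 80.1 kcal/mol by 0.2 kcal/mol: inside the margin.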